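`C[c:6]1o[c:8](=O)[n:7](C)[c:5]1O`

Let us circle the ring of atoms in which the bonds change: C6, C5, N7 and C8, four reacting atoms that form a ring at the saddle point. We draw the starting material, `C[c:6]1o[c:8](=O)[n:7](C)[c:5]1O`. It is a ring of five atoms as drawn, with an oxygen between C6 and C8, a methyl group on C6, a methyl group on N7, a hydroxyl group on C5 and a carbonyl oxygen on C8. Next to it we draw what comes out, `C[C:6]1(/[C:5](O)=[N:7]/C)O[C:8]1=O`.

Now we read the change off the two drawings. N7-C8 breaks, and the carbonyl carbon is no longer held by nitrogen. C8-C6 forms, so C6, the ring oxygen and C8 close a ring of three atoms in the product. N7-C5 rises to a double bond, and C5-C6 drops to a single bond. The hydroxyl group stays on C5 and both methyl groups stay where they were.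

What do we want to know? How high is the saddle point above the starting ring? And how much does that number depend on the level we ask? The saddle point and the minima on both sides were optimised once; the other levels are single points on those structures. Before we write any energy on the board, the convention: the level is B3LYP-D3(BJ)/def2-SVP in the gas phase and the energies are given in electronic energy, unless something else is named; a barrier is counted from the minimum at the reactant end of the path.

We take the shifts and then the barriers themselves. We begin here: set against B3LYP-D3(BJ)/def2-SVP, B3LYP/def2-SVP//B3LYP-D3(BJ)/def2-SVP moves the barrier, counted from the minimum at the reactant end of the path, by 0.8 kcal/mol, which counts as about the same, both in electronic energy in the gas phase. Two levels remain on our board. For the next one, set against B3LYP-D3(BJ)/def2-SVP, M06-2X/def2-TZVP//B3LYP-D3(BJ)/def2-SVP moves the barrier, counted from the minimum at the reactant end of the path, by 0.6 kcal/mol, which counts as about the same, both in electronic energy in the gas phase. For the remaining one, set against B3LYP-D3(BJ)/def2-SVP, ωB97M-V/def2-TZVP//B3LYP-D3(BJ)/def2-SVP lowers the barrier, counted from the minimum at the reactant end of the path, by 1.2 kcal/mol, both in electronic energy in the gas phase.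

Now the barriers, in the same order of levels. In the calculation, the barrier in electronic energy above the minimum at the reactant end of the path in the gas phase, always with the saddle point and the minima on both sides as optimised at B3LYP-D3(BJ)/def2-SVP, comes to 73.6 kcal/mol at B3LYP-D3(BJ)/def2-SVP, 72.8 kcal/mol at B3LYP/def2-SVP, 74.2 kcal/mol at M06-2X/def2-TZVP and 72.4 kcal/mol at ωB97M-V/def2-TZVP.

What about the other end of the path, where the three-membered ring sits? Here we start again from the level of the optimisation, where the calculation gives a reaction energy of 37.1 kcal/mol in electronic energy between the minima at the two ends of the path at B3LYP-D3(BJ)/def2-SVP in the gas phase. Next on the board we write a reaction energy of 36.7 kcal/mol in electronic energy between the minima at the two ends of the path at B3LYP/def2-SVP//B3LYP-D3(BJ)/def2-SVP in the gas phase. Under it goes a reaction energy of 36.0 kcal/mol in electronic energy between the minima at the two ends of the path at M06-2X/def2-TZVP//B3LYP-D3(BJ)/def2-SVP in the gas phase. The column closes with a reaction energy of 34.4 kcal/mol in electronic energy between the minima at the two ends of the path at ωB97M-V/def2-TZVP//B3LYP-D3(BJ)/def2-SVP in the gas phase.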